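The forecaster's first thought was that this is a swap of two oxygens between neighbouring carbons. That much can be read straight off the drawn reaction, `C[O:9][CH:2](O)[CH:7]1C[O:4]1>>C[O:9][CH:7]1C[O:4][CH:2]1O`. In the reactant `C[O:9][CH:2](O)[CH:7]1C[O:4]1`, the methoxy oxygen O9 sits on C2, which also carries a hydroxyl group, and O4 is the oxygen of the three-membered ring that contains C7. In the product `C[O:9][CH:7]1C[O:4][CH:2]1O`, O9 sits on C7 and O4 is bonded to C2, so the oxygen ring now has four members. Four bonds change. C2-O4 forms and C7-O9 forms. C2-O9 breaks and C7-O4 breaks. The reacting atoms C2, O9, C7 and O4 make a ring of four atoms at the saddle point.

Notes on the forecast, item by item. The forecaster reasoned that the small oxygen ring of the reactant and that of the product should cost about the same. It therefore expected a reaction energy close to zero, and it concluded that the transition state would be central. The forecaster argued that C2 would take on cationic character as its bond to the methoxy oxygen stretches, and that the hydroxyl oxygen next to it would feed electron density into that centre. From this it expected the C2-O9 bond to be clearly stretched at the transition state. The forecaster thought that C7-O9 would be the most reluctant of the new bonds, since O9 would have to swing over to a carbon still tied into a small ring. It expected that distance to be the longer of the two. For the barrier, the forecaster reasoned that a neutral gas-phase rearrangement with charge separation should be costly, and it guessed a value it judged typical of rearrangements of saturated oxygen rings.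

Now the geometry that the calculation gives. The saddle point shows lengths of 2.50 Å for C2-O4 and 1.72 Å for C7-O9 and 1.99 Å for C2-O9 and 2.01 Å for C7-O4 at the transition state. The forecaster's guess that C7-O9 would be the longer of the new bonds does not hold. For the two bonds to the methoxy oxygen, C7-O9 at the transition state, 1.72 Å, is shorter than C2-O9, 1.99 Å. For the two breaking bonds, C2-O9 at the transition state, 1.99 Å, and C7-O4, 2.01 Å, are about the same.

A note to myself on definitions for what comes next: by bond order is meant the Wiberg bond order in the IAO basis, by charge the IAO charge, at B3LYP-D3(BJ)/def2-SVP on the data set's geometries. On the two forming bonds: C2-O4 has made 14% of its change in bond order at the transition state, and C7-O9 has made 52% of its change in bond order. On the two breaking bonds: C2-O9 has made 68% of its change in bond order, and C7-O4 has made 72% of its change in bond order. Over the whole set, on average the four forming and breaking bonds stand at 52% of their change in bond order. The charges at the two oxygens are worth keeping too: the calculation gives O9 with a charge of -0.43 e and O4 with a charge of -0.63 e. The two carbons come out as C2 with a charge of 0.27 e and C7 with a charge of 0.04 e.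

Then the energies, with the convention stated once: the level is B3LYP-D3/TZVP in the gas phase and the energies are given in electronic energy, unless something else is named; a barrier is counted from the reactant as the data set optimised it on its own. The RGD1 data set reports no path followed from this saddle point at a DFT level; it assigned the saddle point to this reaction with a trained classifier; the energies, at B3LYP-D3/TZVP, are the set's own, and the bond orders and charges are ours, at B3LYP-D3(BJ)/def2-SVP on the set's geometries. For the forward direction the calculation gives a barrier in electronic energy at B3LYP-D3/TZVP in the gas phase (above the reactant as the data set optimised it on its own) that comes to 68.2 kcal/mol. Between the two sides it gives a reaction energy of -0.9 kcal/mol in electronic energy at B3LYP-D3/TZVP in the gas phase (between the molecules of the two sides, each as the data set optimised it on its own). For the way back it gives a reverse barrier in electronic energy at B3LYP-D3/TZVP in the gas phase (above the product as the data set optimised it on its own) that comes to 69.1 kcal/mol.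

Last, the verdicts, one per item. On the position of the transition state: the blind forecast that the transition state would be central holds: this is a central transition state. On the breaking bond at C2: the blind forecast of 2.05 Å for C2-O9 at the transition state is 0.06 Å longer than the calculated value and counts as a hit. On the new bond to the methoxy oxygen: the forecast of 2.30 Å for C7-O9 is 0.58 Å longer than the calculated value. On the barrier: the blind forecast of 42.0 kcal/mol for the barrier in electronic energy at B3LYP-D3/TZVP in the gas phase (above the reactant as the data set optimised it on its own) lies 26.2 kcal/mol under the calculated value.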